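`O=Cc1ccc(-[c:4]2[n:3][s:7][c:1](=O)[o:9]2)cc1>>O=Cc1ccc([C:4]#[N+:3][S-:7])cc1.O=[C:1]=[O:9]`

`CC(C)(C)c1ccc(-[c:4]2[n:3][s:7][c:1](=O)[o:9]2)cc1>>CC(C)(C)c1ccc([C:4]#[N+:3][S-:7])cc1.O=[C:1]=[O:9]`

Read from left to right, both reactions drawn here are of one class: each is a loss of carbon dioxide from a 1,3,4-oxathiazol-2-one to a nitrile sulfide.

The formyl member and the tert-butyl member share one core: a five-membered ring of two carbons, a nitrogen, a sulfur and an oxygen, carried on a benzene ring. Going round that ring, C4 bears the benzene ring and is bonded to N3, N3 to S7, S7 to C1, C1 to O9, and O9 back to C4. C1 is a carbonyl carbon, with its own oxygen outside the ring. In both reactions two ring bonds break, C4-O9 and S7-C1, and the drawing shows no new bond between atoms that were apart. The ring opens and gives two molecules. C1, O9 and the carbonyl oxygen come away as carbon dioxide, and C1-O9 rises to a double bond. C4, N3 and S7 stay on the benzene ring as a chain: C4-N3 rises to a triple bond, N3 carries a formal plus charge, and S7, the end atom, a formal minus charge. The one change from member to member is the group on the benzene ring: a formyl group in the formyl member, a tert-butyl group in the tert-butyl member. It stands para, across the benzene ring from the carbon attached to C4. That carbon is the neighbour of C4, so the group sits on no reacting atom and on no neighbour of one.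

Both members' barriers are counted from the reactant at its lowest located minimum; gaps of 1.0 kcal/mol or less are left uncalled; the energies in both media rest on the geometries optimised in the gas phase; the numbers compared are electronic energies at B3LYP-D3(BJ)/def2-SVP. In the gas phase the barrier is 34.4 kcal/mol for the formyl member and 33.5 kcal/mol for the tert-butyl member: 0.9 kcal/mol apart, and so too close to call. The formyl member comes to a barrier of 33.6 kcal/mol in a conductor-like polarizable continuum model of acetonitrile, the tert-butyl member to one of 32.1 kcal/mol; the gap is 1.5 kcal/mol, and the lower barrier is the tert-butyl member's. Set against the gas phase, the conductor-like model of acetonitrile moves the formyl member's barrier by -0.8 kcal/mol and the tert-butyl member's by -1.4 kcal/mol; with its sign, as the tert-butyl member's barrier less the formyl member's, the gap reads -0.9 kcal/mol and then -1.5 kcal/mol: a move of 0.6 kcal/mol. Over 189 counted pairs, made of 157 reactions of this class, by size, the median move is 1.1 kcal/mol for a barrier and 0.5 kcal/mol for a gap, and eight gaps of ten move by 1.3 kcal/mol or less; among the 73 pairs with a called gap in the gas phase the order is the same in the conductor-like model of acetonitrile for 51, the other way round for none and too close to call for 22; the count takes in this pair too. For a further pair of this class, the estimate of the gap in the conductor-like model of acetonitrile is the gap in the gas phase, to within 1.3 kcal/mol in eight cases of ten; the barriers themselves move at least twice as far: 1.1 kcal/mol in the median against 0.5 kcal/mol; none of these numbers says how accurate the continuum model is. For this pair the gap's move is 0.6 kcal/mol: within the 1.3 kcal/mol that covers eight cases of ten; and an order that cannot be called in the gas phase is called in the conductor-like model of acetonitrile: the lower barrier is the tert-butyl member's.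

How often such an estimate holds was counted on some computed cases of the class; for further cases it may hold less often.

The gas-phase barriers are better taken from ωB97M-V/def2-TZVP, which on the same geometries gives 42.5 kcal/mol for the formyl member and 41.0 kcal/mol for the tert-butyl member.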